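For the step `CCCCCC[C@H](O)/C=C\[C@H](O)C#CC#C[C@H](CC)[OH:8].Cn1cc[n+:4]([C:1](C)=O)c1.CC(C)[C:3](=O)[O-:9]>>CCCCCC[C@H](O)/C=C\[C@H](O)C#CC#C[C@H](CC)[O:8][C:1](C)=O.CC(C)[C:3](=O)[OH:9].Cn1cc[n:4]c1`, what is the barrier, and how far have the changing bonds moved at the transition state?

The drawing shows an acyl transfer from an acyl imidazolium ion to an alcohol, with a carboxylate taking the proton.

The substrate carries three hydroxyl groups. The one drawn as reacting is O8-H8, on the carbon that bears the ethyl group and adjoins the chain of two alkynes. In the acetyl methylimidazolium, the acetyl carbon C1 is bonded to the ring nitrogen N4, which bears the positive charge as drawn. The isobutyrate bears the negative charge on O9, which is bonded to C3. Across the arrow, O8-C1 forms and H8-O9 forms, while C1-N4 breaks and O8-H8 breaks. The products are the acetate ester at O8, the neutral acid with the former H8 on O9, and neutral methylimidazole.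

The forecaster had the drawings, the bonds that change, the method and the questions, but no number. The forecaster reasoned that the acyl cation should be highly electrophilic and that neutralising the charge should help the overall process. It expected the tight ion pair in the gas phase to cost some energy to reorganise. The forecaster thought that neither the neighbouring alkyne nor the ethyl branch should matter much. It expected the barrier to be the cost of pyramidalising C1 and of pulling the proton from a partly bonded O8. The forecaster reasoned that the proton should be well into transfer at the saddle point, because developing alkoxide character would drive the attack. It expected the proton to stay nearer O8, since a carboxylate would be the weaker base. It expected C1-N4 to lengthen as electron density entered the carbonyl. The forecaster concluded that so good a leaving group would stretch this bond noticeably, and that the bond would remain unbroken at the transition state.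

Both energies and geometries rest on the neural network potential OrbMol v2. The potential aims to copy ωB97M-V with def2-TZVPD. Every electronic energy includes a correction from a small network taught on similar steps at the potential's target DFT level. Barriers are counted from the minimum at the start of the path, as gas-phase electronic energy; at the reactant end the molecules form a single complex.

The step as a whole has an energy of reaction of -17.0 kcal/mol between the two end minima, the products staying together as one complex. The calculation returns a barrier that comes to 4.2 kcal/mol. The blind forecast of 12.0 kcal/mol for the barrier was 7.8 kcal/mol too high. The barrier is counted from one conformer and arrangement of the partners, and a lower one is not ruled out.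

Now the transition state, bond by bond. Wiberg bond orders were taken from GFN2-xTB.

The forming bond at C1 shows O8-C1 measuring 2.00 Å in the transition structure and O8-C1 measuring 1.37 Å at the product end. The saddle point has a bond order of 0.30 for O8-C1 at the saddle point.

On the side of the acid, the computed structure has an H8-O9 length of 1.18 Å in the transition structure and H8-O9 measuring 0.98 Å at the end of the path. The saddle point also has a bond order of 0.46 for H8-O9 in the transition state. The carboxylate group there has a bond order of 1.33 for C3-O9.

Then comes the bond to the ring nitrogen, with a bond order of 0.84 for C1-N4. The computed geometries show C1-N4 of length 1.47 Å at the reactant end and C1-N4 measuring 1.51 Å in the transition state. The guess of 1.65 Å for C1-N4 ended up 0.14 Å too long.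

The bond that gives up H8 remains, with a bond order of 0.36 for O8-H8. The computed geometries show O8-H8 at 1.01 Å in the path's first minimum and O8-H8 measuring 1.24 Å at the saddle point. The forecast of 1.20 Å for O8-H8 lay 0.04 Å too short. The guess that the proton would stay nearer O8 did not hold, as it sits nearer O9 at the saddle point. The electronic energies hold no zero-point energy, while a hydrogen moves in this step. The path ends with the imidazole off the carbon, and a shallow adduct in between cannot be ruled out at the reference level.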